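`Fc1ccc([N:7]=[N+:9]=[N-:8])cc1.CO/[CH:2]=[CH:4]/C`

One group differs between the two reactions: the ring on N7 of the azide is 4-fluorophenyl in one member and 2-chlorophenyl in the other. The 4-fluorophenyl member is drawn as `Fc1ccc([N:7]=[N+:9]=[N-:8])cc1.CO/[CH:2]=[CH:4]/C>>CO[C@@H:2]1[N:8]=[N:9][N:7](c2ccc(F)cc2)[C@H:4]1C`. The 2-chlorophenyl member starts from `[N-]=[N+]=Nc1ccccc1Cl` and meets the same partner, `C/C=C/OC`.

Now read the drawing. N7-C4 forms and N8-C2 forms, C4-C2 and N7-N9 each drop to a single bond, and a ring of five atoms closes: C2, C4, N7, N9 and N8. The methoxy group stays on C2 and the methyl group on C4. The ring that varies stays on N7, an atom that gains a bond. The chlorine stands on the ring carbon next to the one bonded to N7, and the fluorine stands on the ring carbon opposite it.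

What does this swap do to the barrier, and what does it do to each new bond? A sceptic takes these one at a time and begins with the height of the barrier. Unless something else is named, barriers are counted from the separated molecules and given in electronic energy, in the gas phase, at ωB97M-V/def2-TZVP//B3LYP-D3(BJ)/def2-SVP. In the calculation, going from the 4-fluorophenyl member to the 2-chlorophenyl member lowers the barrier in electronic energy above the separated molecules at ωB97M-V/def2-TZVP//B3LYP-D3(BJ)/def2-SVP in the gas phase by 2.1 kcal/mol, from 22.5 kcal/mol to 20.4 kcal/mol.

Two heights leave the bonds open. What has to be known next is the state of the bonds at each transition state, and that needs a measure: bond orders are Wiberg bond orders in the IAO basis, at B3LYP-D3(BJ)/def2-SVP. Has N7-C4, the bond on the changed atom, come as far in the 2-chlorophenyl member as in the 4-fluorophenyl member? Has N8-C2, at the other end of the azide, felt the swap? Do the two bonds share the change in the same proportion in both members? Here the two members are about the same in the mean share of their change in bond order that the two forming bonds have made, the share of its change in bond order that N7-C4 has made, the share of its change in bond order that N8-C2 has made and the synchronicity, all at the transition state.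

Where on the path does each saddle point sit? For this pair, the transition state is early in both members.

The closed ring is the next thing to check, with both new bonds in place and the aryl group still on N7. What does the step release in each member? For the two products, the reaction energy in electronic energy between the separate, relaxed molecules of the two sides at ωB97M-V/def2-TZVP//B3LYP-D3(BJ)/def2-SVP in the gas phase for the 4-fluorophenyl member, -30.9 kcal/mol, is higher than that for the 2-chlorophenyl member, -32.8 kcal/mol.

One question remains: how far does the effect on the barrier hang on the method behind the energies? The barrier in electronic energy above the separated molecules at B3LYP-D3(BJ)/def2-SVP in the gas phase for the 2-chlorophenyl member, 14.6 kcal/mol, is lower than that for the 4-fluorophenyl member, 15.9 kcal/mol.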